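`CO[C:6]([O:1][CH2:4][C:7](C(C)(C)C)=[CH2:3])=[S:2]`

A methoxy group sits on C6 and a tert-butyl group sits on C7 in `CO[C:6]([O:1][CH2:4][C:7](C(C)(C)C)=[CH2:3])=[S:2]>>CO[C:6](=[O:1])[S:2][CH2:3][C:7](C(C)(C)C)=[CH2:4]`.

As drawn, from left to right, this step is a [3,3] rearrangement of an O-allylic thiono compound to the S-allylic thiolo compound, drawn as one step.

What is the molecule on the left? It has a thiocarbonyl group at C6, with S2 as its sulfur. O1 links C6 to the methylene carbon C4, and C4 is joined to C7, which is double-bonded to the terminal methylene carbon C3.

What is the molecule on the right? It has a carbonyl group at C6, with O1 as its oxygen. S2 links C6 to the methylene carbon C3, and C3 is joined to C7, which is double-bonded to the terminal methylene carbon C4. Each side holds one molecule, and the two molecules are isomers.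

Which bonds are new on the right, and which are gone? S2-C3 is the new bond, and O1-C4 is the bond that is lost. They lie at opposite ends of the three-carbon chain C4, C7, C3.

What happens to the bonds between them? C6-O1 rises to a double bond and S2-C6 drops to a single bond. In the chain, C4-C7 rises to a double bond and C7-C3 drops to a single bond.

The level is B3LYP-D3(BJ)/def2-SVP in the gas phase, for geometries and harmonic frequencies too; both reaction energies are differences between the reactant and the product, each at its lowest located minimum, product side less reactant side; throughout this class one molecule becomes another; 298.15 K, every species an ideal gas at 1 atm.

This step's reaction energy is -13.7 kcal/mol in electronic energy and -14.4 kcal/mol in free energy: a correction of -0.7 kcal/mol.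

-0.1 kcal/mol is the entropy term by itself: with the count of molecules unchanged, translation carries over and rotation nearly so; beside the entropy term stands -0.6 kcal/mol of zero-point energy and thermal enthalpy.

Whatever the class, over 14,077 computed steps in which one molecule becomes another, the largest with 26 non-hydrogen atoms, the median correction is 0.0 kcal/mol, four in five from -1.7 kcal/mol to +2.8 kcal/mol; a step of an unknown class can go by its electronic reaction energy alone, give or take 2.8 kcal/mol.

Narrowed to this class (344 counted steps) the median correction is -1.0 kcal/mol and four in five fall between -1.8 kcal/mol and -0.2 kcal/mol; this step's own correction lies inside that range.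

The reaction energy in free energy of a further step of this class is estimated by its electronic reaction energy less 1.0 kcal/mol, the margin being 0.8 kcal/mol, as far as that range reaches from the median; it is the correction's spread that the margin measures: how accurate the reaction energy is at this level is another matter.

On this step the coarser rule adds nothing: -13.7 kcal/mol against -14.4 kcal/mol computed, 0.7 kcal/mol apart, inside the coarser rule's margin of 2.8 kcal/mol.

By the class's rule the estimate is -13.7 kcal/mol less 1.0 kcal/mol, or -14.7 kcal/mol: a gap of 0.3 kcal/mol to the computed -14.4 kcal/mol, inside that rule's margin of 0.8 kcal/mol; of the two the class's rule lands nearer.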